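In `C[N:7]=[C:3]=NCc1ccccc1.C[C:5](=[O:8])[OH:9]>>C[NH:7]/[C:3](=N/Cc1ccccc1)[O:8][C:5](C)=[O:9]` the bonds to be made are N7-H9 and C3-O8, and the bond to be broken is O9-H9. As drawn, from left to right, this step is an addition of a carboxylic acid to a carbodiimide over a ring of six, giving the O-acylisourea.

The carbodiimide `C[N:7]=[C:3]=NCc1ccccc1` is a chain of three atoms, nitrogen, carbon, nitrogen, with C3 in the middle and a double bond from C3 to each nitrogen. C3 carries no hydrogen. N7 carries a methyl group, and the other nitrogen carries a benzyl group, a methylene joined to a phenyl ring. The partner `C[C:5](=[O:8])[OH:9]` is acetic acid: C5 carries a methyl group, a double bond to O8 and a single bond to O9, and O9 carries the hydrogen H9.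

H9 passes from O9 to N7, and N7-C3 drops to a single bond. N7 then carries its methyl group, the former H9 and C3. The oxygen that bonds to C3 is O8, the carbonyl oxygen of the acid, and the hydroxyl oxygen O9 is the one that gives up the hydrogen. O8-C5 drops to a single bond, and C5-O9 rises to a double bond. In the product `C[NH:7]/[C:3](=N/Cc1ccccc1)[O:8][C:5](C)=[O:9]`, O8 bridges C3 and C5, and O9 is the carbonyl oxygen on C5. C3 there carries three heteroatoms: O8, N7 and the nitrogen with the benzyl group, which is joined to C3 by a double bond.

The structures are the gas-phase ones throughout, and a solvent model is laid on them in single-point calculations; barriers are told in electronic energy, at B3LYP-D3(BJ)/def2-SVP; every barrier is taken from the separated molecules. This step's barrier is 3.3 kcal/mol in a conductor-like polarizable continuum model of acetonitrile and 4.1 kcal/mol in the SMD (solvation model based on density) continuum model of acetonitrile; the shift with the change of model is +0.8 kcal/mol. Among the steps counted for the class, 47 in all, a median shift of +0.9 kcal/mol is found, and a span of +0.6 kcal/mol to +1.2 kcal/mol for eight of ten; this step belongs to those counted and lies within that span. If a further step of this class is in question, to get the barrier in the SMD model of acetonitrile, add 0.9 kcal/mol to the one in the conductor-like model of acetonitrile, the margin being 0.3 kcal/mol (so far does the span reach from its median); that margin is on the change of model alone. Taking this step as the case, 3.3 kcal/mol plus 0.9 kcal/mol is 4.2 kcal/mol, and the calculation in the SMD model of acetonitrile has 4.1 kcal/mol, a distance of 0.1 kcal/mol, inside the margin; had nothing been added, 0.8 kcal/mol would lie between the two. For steps of this kind the more reliable ωB97M-V/def2-TZVP puts the gas-phase barrier about 6 kcal/mol higher than B3LYP-D3(BJ)/def2-SVP does.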